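Which groups sit at the reacting atoms, as drawn? The step is `C[N+:4]([C-:8](C1CCCC1)[CH:6]=[CH2:2])=[CH2:7]>>C[N:4]1[C:8](C2CCCC2)=[CH:6][CH2:2][CH2:7]1`. As drawn, from left to right, this step is a 1,5-electrocyclisation of a C-vinyl azomethine ylide.

A cyclopentyl group stands on C8, and a methyl group stands on N4. C2 and C7, the two carbons at the ends of the reacting chain, are bare methylene ends, each with two hydrogens and a double bond: C2 to C6, C7 to N4.

What is each molecule? The reactant is an open chain of five atoms, C7, N4, C8, C6 and C2, with a formal positive charge on N4 and a formal negative charge on C8. The product is a five-membered ring of one nitrogen and four carbons, with one double bond in the ring.

Which bonds are new, and which change? C7-C2 forms, and this new bond closes the ring. It is the one bond on the product side between atoms that stand apart in the reactant. N4-C7 drops to a single bond. C6-C2 drops to a single bond as well. C8-C6 rises to a double bond.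

Where do the formal charges stand on the product side? N4 and C8 carry none, and the product as a whole is neutral, as the reactant is.

The class is one in which one molecule becomes another; the two reaction energies told here are taken between the reactant and the product, each at its lowest located minimum, as the product side's energy less the reactant side's; energies, geometries and harmonic frequencies alike come from B3LYP-D3(BJ)/def2-SVP, gas phase. This step's reaction energy: -40.9 kcal/mol in electronic energy, -39.4 kcal/mol with zero-point energy; the correction is +1.5 kcal/mol. The correction is a change in zero-point energy, the energy that every vibration keeps even at absolute zero: no molecule is gained or lost here, so the correction reflects stiffer or softer vibrations, not more or fewer of them. Across all classes, over 14,077 computed steps in which one molecule becomes another (none larger than 26 non-hydrogen atoms), 0.0 kcal/mol is the median correction, and from -0.9 kcal/mol to +1.8 kcal/mol lie four in five; for any such step of a class not counted here the electronic reaction energy stands as the estimate; margin 1.8 kcal/mol. For the 124 steps counted in this class alone the correction has a median of +2.1 kcal/mol and spans +1.8 kcal/mol to +2.5 kcal/mol in four cases of five; the step told here stands under that range. Knowing the class sharpens the estimate: add 2.1 kcal/mol to the electronic reaction energy of a further step to reach the one with zero-point energy, margin 0.4 kcal/mol, that range's farthest reach from its median; the two margins come from how far the corrections scatter; the error of the level itself is in neither. This step by the coarser rule: -40.9 kcal/mol unchanged, against -39.4 kcal/mol from the calculation, a gap of 1.5 kcal/mol, inside that rule's margin of 1.8 kcal/mol. The class's rule, worked likewise: -40.9 kcal/mol plus 2.1 kcal/mol gives -38.8 kcal/mol, 0.6 kcal/mol from the computed -39.4 kcal/mol, outside the class's margin of 0.4 kcal/mol; on this step the class's rule is the closer of the two.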